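Question: for the rearrangement `CC(C)(C)O[C:5]([CH2:1][O:4][CH:8]=[CH2:3])=[CH2:7]>>CC(C)(C)O[C:5](=[CH2:1])[CH2:7][CH2:3][CH:8]=[O:4]`, how high is the barrier, and by how much does the number differ between the levels of theory applied to the same optimised structures?

The answer begins with the ring of atoms in which the bonds change. Read along the chain of the reactant `CC(C)(C)O[C:5]([CH2:1][O:4][CH:8]=[CH2:3])=[CH2:7]`, the atoms are C7, C5, C1, O4, C8 and C3. C7 and C3 are the two methylene ends of this chain, and they carry no bond to each other in the reactant. In the product `CC(C)(C)O[C:5](=[CH2:1])[CH2:7][CH2:3][CH:8]=[O:4]` they are joined. C3-C7 forms. O4-C1 breaks. C8-O4 rises to a double bond, which gives the aldehyde group of the product. C1-C5 rises to a double bond as well. C3-C8 drops to a single bond, and C5-C7 drops to a single bond. The tert-butoxy group stays on C5 throughout and takes no part in the list of changing bonds. At the saddle point the reacting atoms form a ring of six atoms, and its shape is a chair.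

Now an energy is needed, and with it a convention: the level is B3LYP-D3(BJ)/def2-SVP in the gas phase and the energies are given in electronic energy, unless something else is named; a barrier is counted from the reactant at its lowest located minimum. The saddle point and the minima on both sides were optimised there, and the other two levels are single points on those structures. Two questions are open. What does going to each of the other levels do to the barrier? And how high is the barrier at each of them?

The shifts come before the barriers. With the basis set kept, going from B3LYP-D3(BJ)/def2-SVP to B3LYP/def2-SVP//B3LYP-D3(BJ)/def2-SVP, in electronic energy in the gas phase, raises the barrier, counted from the reactant at its lowest located minimum, by 3.8 kcal/mol. With the other basis set, going from B3LYP-D3(BJ)/def2-SVP to B3LYP-D3(BJ)/6-31G(d)//B3LYP-D3(BJ)/def2-SVP, in electronic energy in the gas phase, lowers the barrier, counted from the reactant at its lowest located minimum, by 2.2 kcal/mol.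

The barriers themselves are taken in the same order of levels. For the geometry's own level the calculation finds a barrier of 30.9 kcal/mol in electronic energy above the reactant at its lowest located minimum at B3LYP-D3(BJ)/def2-SVP in the gas phase. The next single point yields a barrier of 34.6 kcal/mol in electronic energy above the reactant at its lowest located minimum at B3LYP/def2-SVP//B3LYP-D3(BJ)/def2-SVP in the gas phase. The remaining single point comes out as a barrier of 28.7 kcal/mol in electronic energy above the reactant at its lowest located minimum at B3LYP-D3(BJ)/6-31G(d)//B3LYP-D3(BJ)/def2-SVP in the gas phase.

The reaction energies close the answer, again in that order. The computed value is a reaction energy of -20.5 kcal/mol in electronic energy between the separate, relaxed molecules of the two sides at B3LYP-D3(BJ)/def2-SVP in the gas phase. Then comes a reaction energy of -17.6 kcal/mol in electronic energy between the separate, relaxed molecules of the two sides at B3LYP/def2-SVP//B3LYP-D3(BJ)/def2-SVP in the gas phase. The third entry is a reaction energy of -21.8 kcal/mol in electronic energy between the separate, relaxed molecules of the two sides at B3LYP-D3(BJ)/6-31G(d)//B3LYP-D3(BJ)/def2-SVP in the gas phase.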